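Of the five labelled atoms in `[CH:7]#[N+:9][S-:5].CC(C)OC(=O)[CH:3]=[CH2:6]>>CC(C)OC(=O)[C@H:3]1[CH:7]=[N:9][S:5][CH2:6]1`, C3 carries the isopropyl ester group through the carbonyl carbon, while C6 is the methylene end of the same carbon-carbon double bond. The ester oxygen holds the isopropyl group, and neither that oxygen nor the carbonyl is labelled. The other partner, `[CH:7]#[N+:9][S-:5]`, is an unbranched chain of three atoms: C7 carries one hydrogen and a triple bond to N9, N9 carries the formal positive charge, and S5, at the end of the chain, carries the formal negative charge. That chain has two ends, C7 and S5, and the double bond of the ester has two ends, C3 and C6, so two pairings are open on the drawn structures. The product `CC(C)OC(=O)[C@H:3]1[CH:7]=[N:9][S:5][CH2:6]1` settles the pairing: C7 is bonded to C3, the carbon that holds the ester group, and S5 is bonded to the methylene carbon C6. Read around the drawn ring, the sequence is C3, C7, N9, S5, C6, and C6 is bonded back to C3, so the product has a five-membered ring with one nitrogen and one sulfur in it. Two bonds form, C7-C3 and S5-C6, and no drawn bond breaks. C7-N9 goes from a triple bond to a double bond, and C3-C6 drops to a single bond. N9 and S5 remain neighbours, and the product drawing has no formal charge on either of them. C3 ends up with four different groups, hydrogen, the ester group, C7 and C6, so it is a stereocentre, and the product is drawn with one configuration at it. All these changes belong to one step, and at its saddle point the ester carbonyl group is s-trans to the reacting C3-C6 double bond. How high is the barrier of this step?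

No structure was relaxed in a solvent: each number there rests on single points at the gas-phase geometries and is set against the gas phase; energies are electronic, at B3LYP-D3(BJ)/def2-SVP, the barrier counted from the complex of the two partners; 0.5 kcal/mol or less counts as about the same. The calculation gives this step a barrier of 8.7 kcal/mol in the gas phase. With the conductor-like model, acetonitrile raises the barrier by 0.3 kcal/mol; toluene raises it by 0.1 kcal/mol: both count as about the same as in the gas phase. With SMD, acetonitrile lowers the barrier by 0.1 kcal/mol; toluene lowers it by 0.2 kcal/mol: both count as about the same as in the gas phase. For each solvent the two continuum models, the conductor-like one and SMD, give barriers within 0.5 kcal/mol of each other. The charges are IAO charges. The labelled atoms are C3 and C6, the two carbons of the double bond in the ester, and C7, N9 and S5, the chain of the other partner; at them C7-C3 and S5-C6 form, C7-N9 goes from a triple bond to a double bond, and C3-C6 drops to a single bond. The labelled atoms bear about as much charge, whatever its sign, at the transition state as at the reactant end of the path. Take 100 steps computed alike whose labelled atoms bear about as much charge, signs aside, at the transition state: acetonitrile in the conductor-like model lowers the barrier in 47 of them, leaves it about the same in 35 and raises it in 18; this step is among the 35 with about the same barrier; in SMD acetonitrile leaves this step's barrier about the same.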